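Which bonds are made and broken in `[CH:2]#[N+:4][CH2-:3].CO/[CH:8]=[CH:7]/C>>CO[C@H:8]1[CH2:3][N:4]=[CH:2][C@@H:7]1C`, and what sits at the reacting atoms?

The step drawn here, read from left to right, is a 1,3-dipolar cycloaddition of a nitrile ylide to an alkene.

Two bonds form, C2-C7 and C3-C8, and none breaks; C7-C8 drops to a single bond. The nitrile ylide is a chain of three heavy atoms: C2 bears one hydrogen and is triple-bonded to N4, which carries the positive charge, and C3 is a methylene end carrying the negative charge. The alkene is drawn trans: C7 bears a methyl group and C8 a methoxy group, each also bearing one hydrogen. In the product both charges are gone, the carbon-nitrogen triple bond appears as a double bond, and C2, N4, C3, C8 and C7 make up a five-membered ring. C7 and C8 are stereocentres in the product as drawn.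

Every barrier is taken from the separated molecules; nothing was optimised in a solvent model: the gas-phase geometries are kept, and the energy in such a model is computed on them as they are; every barrier here is an electronic energy at B3LYP-D3(BJ)/def2-SVP.

In the gas phase this step's barrier is 10.6 kcal/mol; in a conductor-like polarizable continuum model of acetonitrile it is 13.1 kcal/mol; the shift with the change of medium is +2.5 kcal/mol.

In the class as counted, 166 steps, this change of medium moves the barrier by +1.8 kcal/mol in the median; +0.8 kcal/mol to +2.7 kcal/mol covers eight of ten steps; this step, itself counted, lies within that span.

When a further step of the class is taken up, add 1.8 kcal/mol to the value in the gas phase, and the result estimates that step's barrier in the conductor-like model of acetonitrile; that estimate has a margin of 1.0 kcal/mol, the span's greatest distance from the median; the margin takes up the spread of the shift: how near a continuum model comes to a real solvent is another matter; with 1.0 kcal/mol of margin on 1.8 kcal/mol, eight cases of ten share the sign of the shift, while its size runs from +0.8 kcal/mol to +2.7 kcal/mol.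

Carried out on this step, the rule gives 10.6 kcal/mol plus 1.8 kcal/mol, that is 12.4 kcal/mol, and the calculation in the conductor-like model of acetonitrile has 13.1 kcal/mol; the two lie 0.7 kcal/mol apart, inside the margin; had nothing been added, 2.5 kcal/mol would lie between the two.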